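`C[C:6](C)=[CH:2][C:4](O)=[C:7](N)N`

Both reactants are dienes drawn with the same end groups. C6 bears two methyl groups and C7 bears two amino groups. Between these ends stand C2, which has only a hydrogen, and C4. The hydroxy member is `C[C:6](C)=[CH:2][C:4](O)=[C:7](N)N` and the methyl member is `C[C:4]([CH:2]=[C:6](C)C)=[C:7](N)N`. The one change sits on C4: a hydroxy group in one reactant, a methyl group in the other. C4 is bonded to C7, one of the two carbons that join, and takes no new bond itself.

The drawn structures fix what has to happen. C7-C6 forms and makes a ring of four atoms. C4-C7 drops to a single bond, C4-C2 rises to a double bond, and C6-C2 drops to a single bond. The products are `CC1(C)C=C(O)C1(N)N` and `CC1=CC(C)(C)C1(N)N`.

What would one expect from the swap on C4? The forecaster reasoned that the two amino groups push electron density toward C4 in the reactant. It reasoned that a hydroxy group on C4 pushes the opposite way, and that this mismatch should put the hydroxy reactant up in energy. A methyl group was thought to give much less of that mismatch. The forecaster argued that the mismatch should be relieved at the saddle point, where the oxygen could feed the developing double bond between C2 and C4 instead. The size of the two groups was expected to make no decisive difference. On balance the forecaster expected a gain for the hydroxy member.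

Now the energies, with the convention said once: energies are given in electronic energy at B3LYP-D3/TZVP in the gas phase, unless something else is named, and a barrier is counted from the reactant as the data set optimised it on its own. The energies are the RGD1 data set's own, at B3LYP-D3/TZVP; the set assigned each saddle point to its reaction with a trained classifier and reports no path followed from any of them at a DFT level; bond orders and charges are ours, at B3LYP-D3(BJ)/def2-SVP on the data set's geometries. On the two barriers: the blind forecast that the hydroxy member would have the lower barrier holds: the barrier in electronic energy at B3LYP-D3/TZVP in the gas phase (above the reactant as the data set optimised it on its own) for the methyl member, 46.6 kcal/mol, is higher than that for the hydroxy member, 44.8 kcal/mol. The calculation gives the difference plainly: the barrier in electronic energy at B3LYP-D3/TZVP in the gas phase (above the reactant as the data set optimised it on its own) of the hydroxy member lies 1.8 kcal/mol below that of the methyl member. On the size of the gap: the blind forecast of 2.5 kcal/mol for the gap by which the hydroxy member would lie below the other, both barriers taken in electronic energy at B3LYP-D3/TZVP in the gas phase (above the reactant as the data set optimised it on its own), came out 0.7 kcal/mol too large, which counts as a hit.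

Next, the two saddle points side by side. The new bond is the place to begin, and the calculation finds that C7-C6 at the transition state of the methyl member, 2.24 Å, and that bond at the transition state of the hydroxy member, 2.26 Å, are about the same. On the position of the saddle point between the two sides, the transition state is central in both members. For the energy of the ring closure as a whole, the calculation gives that the reaction energy in electronic energy at B3LYP-D3/TZVP in the gas phase (between the molecules of the two sides, each as the data set optimised it on its own) for the hydroxy member, 20.0 kcal/mol, is lower than that for the methyl member, 21.5 kcal/mol.

That leaves the charges on the two carbons that join. A word on what they are: the charges are IAO charges and the bond orders are of Wiberg's kind, in the IAO basis, at B3LYP-D3(BJ)/def2-SVP on the data set's geometries. C7 is the neighbour of the changed position, and the calculation gives that the charge on C7 at the transition state of the hydroxy member, 0.18 e, is more negative than that at the transition state of the methyl member, 0.23 e. At the other end of the new bond, the charge on C6 at the transition state of the methyl member, -0.03 e, is more negative than that at the transition state of the hydroxy member, 0.00 e.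

Which charge on C7 goes with the lower barrier in this pair?

In this pair the lower barrier in electronic energy at B3LYP-D3/TZVP in the gas phase goes with the less positive charge on C7 at the transition state.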